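How far along its path does the saddle point of this step lie, and where does that place it among the steps of its class?

On the reacting atoms of `FC(F)(F)/[C:1](=[CH:4]/[C:5](c1ccco1)=[O:2])[O:8][SiH3:3]>>FC(F)(F)[C:1](/[CH:4]=[C:5](/c1ccco1)[O:2][SiH3:3])=[O:8]`, C1 carries a trifluoromethyl group, C5 carries a furan ring, C4 carries one hydrogen, and Si3 carries three hydrogens. The trifluoromethyl group has three fluorines on a single carbon, and that carbon is bonded directly to C1. The furan ring has five ring atoms, four carbons and one oxygen, and it is joined through the ring carbon next to its oxygen. The step drawn here, read from left to right, is a 1,5-shift of a silyl group between the two oxygens of a silyl enol ether of a 1,3-dicarbonyl compound.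

In the reactant, `[O:2]=[C:5](/[CH:4]=[C:1](\[O:8][SiH3:3])C(F)(F)F)c1ccco1`, Si3 is bonded to O8, and O8 sits on C1. C1 is joined by a double bond to C4, and C4 is joined by a single bond to C5. C5 holds O2 as its carbonyl oxygen. The trifluoromethyl group thus stands on the enol ether carbon, and the furan ring stands on the ketone carbon.

In the product, `[O:8]=[C:1](/[CH:4]=[C:5](\[O:2][SiH3:3])c1ccco1)C(F)(F)F`, these places are exchanged. The furan ring now stands on the enol ether carbon C5, and the trifluoromethyl group stands on the ketone carbon C1. The reacting atoms form the chain O8, C1, C4, C5, O2, with an oxygen at each end, and the silyl group passes from one end of this chain to the other.

One bond forms and one breaks: O2-Si3 forms and O8-Si3 breaks. Four bonds of the chain change their order. C5-C4 rises to a double bond, and C1-O8 rises to a double bond. O2-C5 drops to a single bond, and C4-C1 drops to a single bond.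

In the reactant, O2 has C5 as its sole partner, while O8 has two partners, C1 and Si3. In the product, O8 has C1 as its sole partner, while O2 has two partners, C5 and Si3. C4 keeps its hydrogen on both sides, and Si3 keeps its three hydrogens. Both structures are drawn as neutral molecules, and they are isomers, with the same atoms on each side of the arrow.

Counted from the minimum at the reactant end of the path, the energies are electronic, at B3LYP-D3(BJ)/def2-SVP in the gas phase; how far a bond has come is measured by the share made of its change in Wiberg bond order from end to end of the path. This step's barrier is 5.7 kcal/mol and its reaction energy +0.3 kcal/mol. At the saddle point O2-Si3 measures 1.92 Å (bond order 0.46) and O8-Si3 measures 1.91 Å (bond order 0.46). On the mean the two forming and breaking bonds have come 50% of their way at the saddle point; the 31 steps of its class computed alike show a median of 50%, eight of ten between 49% and 50%: this step lies at the upper edge of that span, within a point of its end. Cut in two at their median reaction energy, +0.7 kcal/mol, these steps stand so: the less uphill half has its saddle points at a median of 49%, the other half at 50%: within a point of each other: in this class the two halves do not part; this step is of the less uphill half. Three classes, computed alike and ordered by their median reaction energies, each with that median and, behind it, the median of how far the bonds have come at its saddle points: 255 steps of the kind a loss of carbon dioxide from a dioxazolone to an isocyanate (the Lossen type): -46.1 kcal/mol, 45%; 47 steps of the kind an uncatalysed four-centre hydrosilylation of an imine: -28.6 kcal/mol, 46%; this step's own class, 31 steps: +0.7 kcal/mol, 50%. In this step's class the bonds have come within one point of the class's median in eight of ten or more of the steps: so much to allow for on a next step of the class.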